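Both channels begin from the same two reactants, the carbamic acid `O=[C:5](O)[NH2:1]` and the aldehyde `C[CH2:3][CH:6]=O`, and both have the same carbon-carbon events. In each, the ethyl carbon C3 is detached from the formyl carbon C6 and attached to the carbamic carbon C5: C3-C6 breaks and C3-C5 forms. In each, too, the reacting atoms form a ring of four atoms at the transition state. The formyl group that C3 gives up needs a new partner, and that partner is where the fork lies.

In channel 1, written `O=[C:5](O)[NH2:1].C[CH2:3][CH:6]=O>>C[CH2:3][C:5](=O)O.O=[CH:6][NH2:1]`, the partner is the amino nitrogen N1. C6-N1 forms and C5-N1 breaks. Two bonds form and two break, and the products are two molecules, `CCC(=O)O` and `NC=O`. In channel 2, written `N[C:5](O)=[O:7].C[CH2:3][CH:6]=O>>C[CH2:3][C:5](N)(O)[O:7][CH:6]=O`, the partner is the carbonyl oxygen O7 of the carbamic acid. C6-O7 forms, and C5-O7 drops to a single bond. Nothing leaves C5 here, and the product is one molecule, `C[CH2:3][C:5](N)(O)[O:7][CH:6]=O`, in which C5 carries the ethyl group, the amino group, the hydroxyl group and the formyloxy group.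

Three questions are open. How far has each changing bond come at each saddle point? How high does each saddle point stand? And does the choice of nitrogen or oxygen as the formyl acceptor separate the two barriers?

A word on the measure used for the bonds: by bond order is meant the Wiberg bond order in the IAO basis, at B3LYP-D3(BJ)/def2-SVP on the data set's geometries. In channel 1 the formyl group sits between the carbon it gives up and the nitrogen it takes on: C3-C6 has made 66% of its change in bond order at the transition state of channel 1, and C6-N1 has made 61% of its change in bond order. The nitrogen in turn has to let go of C5, and here C5-N1 has made 33% of its change in bond order. The comparison between the two bonds at nitrogen is clear in the calculation: C6-N1 is further along than C5-N1 at the transition state of channel 1. For the two breaking bonds, at the transition state of channel 1, C5-N1 is less advanced than C3-C6. Over the whole ring, the four forming and breaking bonds have made 49% of their change in bond order on average at the transition state of channel 1.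

Channel 2 asks the same of the formyl group with oxygen as the acceptor: C3-C6 has made 61% of its change in bond order at the transition state of channel 2, and C6-O7 has made 60% of its change in bond order. Which of the two new bonds has come further? The computed bond orders say that at the transition state of channel 2, C6-O7 is further along than C3-C5. For the average, the three forming and breaking bonds have made 51% of their change in bond order on average at the transition state of channel 2.

Set side by side, the two saddle points give this: the transition state is central in both channels. In addition, the two channels are about the same in the share of its change in bond order that C3-C5 has made and the synchronicity, all at the transition state.

The energies need their convention stated: the level is B3LYP-D3/TZVP in the gas phase and the energies are given in electronic energy, unless something else is named; a barrier is counted from the separate reactants, each as the data set optimised it on its own. The energies are the RGD1 data set's own, at B3LYP-D3/TZVP; the set assigned each saddle point to its reaction with a trained classifier and reports no path followed from any of them at a DFT level; bond orders and charges are ours, at B3LYP-D3(BJ)/def2-SVP on the data set's geometries.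

On the heights of the two saddle points, the barrier in electronic energy at B3LYP-D3/TZVP in the gas phase (above the separate reactants, each as the data set optimised it on its own) on channel 1, 68.7 kcal/mol, and that on channel 2, 69.6 kcal/mol, are about the same. For the gap itself, the barrier in electronic energy at B3LYP-D3/TZVP in the gas phase (above the separate reactants, each as the data set optimised it on its own) of channel 2 and that of channel 1 lie 0.9 kcal/mol apart, which counts as about the same. The verdict on the fork is that channel 1 and channel 2 lie too close to name a winner.

What does distinguish the channels in energy is the product side, two molecules against a single adduct: the reaction energy in electronic energy at B3LYP-D3/TZVP in the gas phase (between the molecules of the two sides, each as the data set optimised it on its own) on channel 2, -3.8 kcal/mol, is higher than that on channel 1, -14.0 kcal/mol.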